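Shown `[H]/[N:9]=[CH:8]/[N:1](N)[NH:5]C.[OH2:2]>>C[NH:5][OH:2].N/[N:1]=[CH:8]/[NH2:9]`, the forecaster pictured a weak oxygen nucleophile from water attacking a saturated nitrogen at N5. Partner A is `[OH2:2]`, which bears O2 and H2, and partner B is `[H]/[N:9]=[CH:8]/[N:1](N)[NH:5]C`, which bears N1, N5, C8 and N9.

Here is how the drawing reads for anyone who makes molecules. N5 carries a methyl group and one hydrogen, and it is bonded to N1. N1 also bears an amino group and C8. C8 carries one hydrogen and is double-bonded to N9, which has one hydrogen of its own. Two bonds must form, N9-H2 and N5-O2, and two must break, O2-H2 and N5-N1. C8-N1 rises to a double bond and N9-C8 drops to a single bond. The amino group stays on N1 and the methyl group stays on N5. Water ends up split, its hydroxyl going to N5 and its hydrogen H2 going to N9. The reacting atoms form a ring of six atoms at the transition state.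

The forecaster judged nitrogen a poor electrophilic centre and water a weak nucleophile. It reasoned that the nitrogen-nitrogen bond would get little help in breaking inside a neutral molecule. The forecaster thought that water would also have to give up a proton. The forecaster expected all of this to show up in the barrier. The N5-N1 bond should be substantially stretched at the transition state. The forecaster reasoned that cleavage at nitrogen would demand considerable progress before the N5-O2 bond could take over. The proton transfer to N9 should be well underway but unfinished at that point. The forecaster judged the transition state to be central, with bond breaking advanced and the proton transfer midway.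

Now the calculation, beginning with the energy of the step. Unless something else is named, an energy here is an electronic energy at ωB97M-V/def2-TZVP on geometries from B3LYP-D3(BJ)/def2-SVP in the gas phase, and a barrier is counted from the complex of the two partners. For the step as a whole, the calculation gives a reaction energy in electronic energy between the minima at the two ends of the path at ωB97M-V/def2-TZVP//B3LYP-D3(BJ)/def2-SVP in the gas phase that comes to 19.9 kcal/mol. Then comes the height of the climb. In the calculation, the barrier in electronic energy above the complex of the two partners in the gas phase, always with the saddle point and the minima on both sides as optimised at B3LYP-D3(BJ)/def2-SVP, comes to 77.3 kcal/mol at B3LYP-D3(BJ)/def2-SVP, 87.1 kcal/mol at M06-2X/def2-TZVP and 83.4 kcal/mol at ωB97M-V/def2-TZVP. The blind forecast of 46.0 kcal/mol for the barrier in electronic energy above the complex of the two partners at ωB97M-V/def2-TZVP//B3LYP-D3(BJ)/def2-SVP in the gas phase was 37.4 kcal/mol too low.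

The saddle point has a single imaginary frequency of 455i cm-1. Of the stretching of the four forming and breaking bonds in the imaginary mode, O2-H2 makes up 38%. Where does the energy of the climb go? Turning to the two partners, the electronic distortion energy of partner A at B3LYP-D3(BJ)/def2-SVP in the gas phase, 72.8 kcal/mol, is larger than that of partner B, 59.7 kcal/mol. Opposite that stands an electronic interaction energy of -71.7 kcal/mol between the two distorted partners at the transition state at B3LYP-D3(BJ)/def2-SVP in the gas phase. On the orbital side, the gap from the HOMO of partner B to the LUMO of partner A at B3LYP-D3(BJ)/def2-SVP, 7.2 eV, is smaller than the gap from the HOMO of partner A to the LUMO of partner B at B3LYP-D3(BJ)/def2-SVP, 8.5 eV.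

Now the bonds one at a time, beginning with the one that has to give way. Along the nitrogen-nitrogen bond, the optimised structures have an N5-N1 distance of 1.40 Å at the reactant end of the path and an N5-N1 distance of 1.97 Å at the transition state. The forecast of 1.90 Å for N5-N1 was 0.07 Å too short, which counts as a hit.

For H2 landing on N9, the path has an N9-H2 distance of 1.03 Å at the product end of the path and an N9-H2 distance of 1.10 Å at the transition state. The forecast of 1.30 Å for N9-H2 was 0.20 Å too long.

At O2, the computed path has an O2-H2 distance of 0.99 Å at the reactant end of the path and an O2-H2 distance of 1.60 Å at the transition state. Across to N5, the structures show an N5-O2 distance of 2.10 Å and an N5-O2 distance of 1.45 Å at the product end of the path.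

The last question is how far each bond has travelled. Bond orders are Wiberg bond orders in the IAO basis, at B3LYP-D3(BJ)/def2-SVP. The two bonds to H2 stand at an N9-H2 bond order of 0.69 at the transition state and an O2-H2 bond order of 0.21. The two bonds at N5 stand at an N5-O2 bond order of 0.41 and an N5-N1 bond order of 0.43. Along the carbon-nitrogen chain, the calculation has a C8-N1 bond order of 1.52 and an N9-C8 bond order of 1.42. Counted as progress, O2-H2 has covered 80% of the way to its product bond order, and N9-H2 has covered 79% of the way to its product bond order. O2-H2 and N9-H2 are about equally far along at the transition state. For the two bonds at N5, N5-N1 has covered 59% of the way to its product bond order at the transition state, and N5-O2 has covered 41% of the way to its product bond order. At the transition state, N5-O2 is less advanced than N5-N1. Along the path the bonds change in one stage. On average the four forming and breaking bonds stand at 65% of their change in bond order at the transition state. The blind forecast that the transition state would be central does not hold: the saddle point is late.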